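`CO/[CH:7]=[CH:1]/[CH:8]=[CH2:5].O=[N+]([O-])[CH:4]=[CH2:9]>>CO[C@@H:7]1[CH:1]=[CH:8][CH2:5][CH2:9][C@@H:4]1[N+](=O)[O-]`

`C[Si](C)(C)/[CH:7]=[CH:1]/[CH:8]=[CH2:5].O=[N+]([O-])[CH:4]=[CH2:9]>>C[Si](C)(C)[C@H:7]1[CH:1]=[CH:8][CH2:5][CH2:9][C@H:4]1[N+](=O)[O-]`

The two reactions shown share their class: either one, taken from left to right as drawn, is a Diels-Alder reaction.

Both reactions start from the same alkene partner: C4 is double-bonded to C9, and a nitro group sits on C4. In the methoxy member and in the trimethylsilyl member alike, that partner stands on the left-hand side beside a diene, a chain of four carbons running C7, C1, C8, C5, with a double bond at each end of the chain. The right-hand side of each is a single molecule, a ring of six carbons running C7, C1, C8, C5, C9, C4. Reading across, two bonds form that the left-hand side lacks: C5-C9 and C7-C4. C1-C7 drops to a single bond, C5-C8 drops to a single bond, C9-C4 drops to a single bond, and C8-C1 rises to a double bond. No link between two atoms is gone altogether. The one group that differs stands on C7. In the methoxy member it is a methoxy group, attached through oxygen; in the trimethylsilyl member it is a trimethylsilyl group, attached through silicon. On the left-hand side, C7 is a chain end, so the group sits directly on an atom whose bonds change. On the right-hand side it sits on that same atom, now a ring carbon, and C4 with its nitro group is the next ring atom along.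

A reaction energy is, for both members, the difference between the separate, relaxed molecules of the two sides, left-hand side subtracted from right-hand side; the reaction energies compared are electronic ones, for the gas phase; structures are not part of the comparison: reactants and products are those optimised at B3LYP-D3(BJ)/def2-SVP for both levels; which member has the lower, that is the more negative, reaction energy is said only for differences above 1.0 kcal/mol.

The methoxy member's reaction energy at M06-2X/def2-TZVP amounts to -43.1 kcal/mol, the trimethylsilyl member's to -49.1 kcal/mol; the trimethylsilyl member's reaction energy is the lower of the two, by 6.0 kcal/mol.

Taken at ωB97M-V/def2-TZVP, the reaction energy is -45.5 kcal/mol in the methoxy member's case and -50.2 kcal/mol in the trimethylsilyl member's: a difference of 4.7 kcal/mol, and the trimethylsilyl member lies lower.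

The difference, the trimethylsilyl member's reaction energy less the methoxy member's, is what a formal exchange would cost or give: the trimethylsilyl member's reaction forwards together with the methoxy member's backwards.

The step from M06-2X/def2-TZVP to ωB97M-V/def2-TZVP changes the reaction energy of the methoxy member by -2.4 kcal/mol and that of the trimethylsilyl member by -1.1 kcal/mol; the difference was -6.0 kcal/mol and becomes -4.7 kcal/mol: a change of 1.3 kcal/mol.

Within the class (3,579 counted pairs from 3,823 reactions), this change of level shifts a reaction energy by 2.6 kcal/mol and the difference within a pair by 0.2 kcal/mol, median sizes; in eight pairs out of ten the difference changes by at most 0.4 kcal/mol; of 2,149 pairs with a lower member at M06-2X/def2-TZVP, that member is still the lower at ωB97M-V/def2-TZVP in 2,058, the other one in none, and the call is too close in 91; this pair is part of that count.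

In the case of one more pair from this class, carry the difference at M06-2X/def2-TZVP over unchanged; eight times out of ten the difference at ωB97M-V/def2-TZVP lies within 0.4 kcal/mol of that; the lower member stays the lower in 2,058 of 2,149 pairs that can be ranked; one reaction energy alone shifts by 2.6 kcal/mol in the median, at least double the 0.2 kcal/mol of a difference; whether either level is right in itself, these counts do not say.

This pair: a change of 1.3 kcal/mol in the difference, outside the 0.4 kcal/mol that covers eight pairs in ten; the ranking is the same both times: the trimethylsilyl member lies lower at M06-2X/def2-TZVP and at ωB97M-V/def2-TZVP.

How often such an estimate holds was counted on some computed cases of the class; for further cases it may hold less often.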